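`[F:7][C:9][F:1].CC(C)C(C)(C)[C:3]#[CH:5]`

Two fluorine atoms, F7 and F1, sit on the reacting carbon C9 of the carbene `[F:7][C:9][F:1]`, and C9 carries no other atom. The second molecule, `CC(C)C(C)(C)[C:3]#[CH:5]`, is a terminal alkyne: its reacting atoms are the two carbons of the triple bond, C5 with one hydrogen and C3 with a side chain. That side chain begins at a carbon that bears two methyl groups and an isopropyl group, and this branched carbon stands next to C3. The one product is `CC(C)C(C)(C)[C:3]1=[CH:5][C@@:9]1([F:7])[F:1]`. As drawn, from left to right, this step is an addition of a singlet carbene to an alkyne (a cyclopropene forms). On the product side C9 is bonded to two further carbons: C9-C5 and C9-C3 are new bonds, and both end at the same carbon. With them a three-membered ring closes, made up of C3, C5 and C9. C5-C3, drawn triple in the alkyne, drops to a double bond inside that ring. No bond is gone in the drawing: the two molecules on the left become one molecule on the right by addition alone. C9, with two bonds in the carbene, has four in the product, all of them single. Reaction energies are differences between the separate, relaxed molecules of the two sides; one set of geometries, optimised at B3LYP-D3(BJ)/def2-SVP, serves both levels; all energies are electronic energies in the gas phase. The reaction energy of this step is -59.0 kcal/mol at B3LYP-D3(BJ)/def2-SVP, -51.3 kcal/mol at ωB97M-V/def2-TZVP; the shift is +7.7 kcal/mol. In this class, with 239 steps counted, the median shift is +6.1 kcal/mol, with eight of ten between +5.0 kcal/mol and +7.3 kcal/mol; this step, one of those counted, lies over that span. Given a further step of the class, the estimate of the reaction energy at ωB97M-V/def2-TZVP is the value at B3LYP-D3(BJ)/def2-SVP plus 6.1 kcal/mol, usually to within 1.2 kcal/mol, as far as that span reaches from the median; it is the shift's spread that the margin measures: how near either level comes to the true value is another matter. This step by the rule: -59.0 kcal/mol plus 6.1 kcal/mol comes to -52.9 kcal/mol; the calculation at ωB97M-V/def2-TZVP has -51.3 kcal/mol, 1.6 kcal/mol away, outside the margin.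

How often such an estimate holds was counted on some computed cases of the class; for further cases it may hold less often.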